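The forecaster could see the drawn structures and which bonds change. It could see no energy, no length and no bond order from the calculation.

The step runs `FC(F)(F)c1cccc(-[c:5]2[n:7][n:2][cH:4][n:3][n:6]2)c1.[CH:9]#[CH:10]>>FC(F)(F)c1cccc([C@@:5]23[N:7]=[N:2][C@@H:4]([N:3]=[N:6]2)[CH:10]=[CH:9]3)c1`.

As drawn, from left to right, this step is a Diels-Alder reaction of an azine with an alkyne.

Partner A is `FC(F)(F)c1cccc(-[c:5]2[n:7][n:2][cH:4][n:3][n:6]2)c1`, which bears N2, N3, C4, C5, N6 and N7, and partner B is `[CH:9]#[CH:10]`, which bears C9 and C10.

What do the structures offer? Partner A has a six-membered ring of two carbons and four nitrogens. C4 and C5 stand opposite each other in that ring. C5 carries an aryl ring with a trifluoromethyl group in the meta position, and C4 carries a hydrogen. Two bonds form, C5-C9 and C4-C10. In the drawn product N7-N2 and N6-N3 are double bonds, and C9-C10 is a double bond too.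

How hard should the step be? The forecaster reasoned that the ring nitrogens would make C4 and C5 electrophilic. Electrons should flow from the alkyne into the ring. The aryl group on C5 should pull further density away and lower the barrier. The forecaster judged acetylene a poorer partner than a strained or electron-rich alkene, and it expected the barrier to stay clearly above zero for that reason.

Should the two new bonds match? The forecaster reasoned that they would differ in length. It expected C4-C10 to be the more developed bond, with only a hydrogen on C4. The aryl ring should shield C5 and draw its orbital into the arene, and C5-C9 should stay the longer bond.

Where on the path should the saddle point stand? The forecaster judged the step strongly exothermic, and it concluded that the transition state would be early.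

Now the calculation. It locates a transition state with a single imaginary frequency of 519i cm-1. The path has a single stage.

What are the two distances? On the side of the aryl-bearing carbon, the optimised structure has C5-C9 at 2.23 Å at the transition state. The forecast of 2.32 Å for C5-C9 is 0.09 Å longer than the calculated value and counts as a hit.

The hydrogen-bearing carbon comes next, with C4-C10 at 2.09 Å. The forecast of 2.18 Å for C4-C10 is 0.09 Å longer than the calculated value and counts as a hit. For scale, there are also C5-C9 at 1.49 Å at the product end of the path and C4-C10 at 1.49 Å.

How far have the bonds changed? Charges are IAO charges and bond orders are Wiberg bond orders in the IAO basis, at B3LYP-D3(BJ)/def2-SVP. The new bonds show a C5-C9 bond order of 0.30 at the transition state and a C4-C10 bond order of 0.37. Inside the ring, the carbon-nitrogen bonds on the side of C5 stand at a C5-N6 bond order of 1.22 and a C5-N7 bond order of 1.23. The nitrogen pairs and the alkyne carbons show an N6-N3 bond order of 1.61, an N7-N2 bond order of 1.61 and a C9-C10 bond order of 2.54. Put as progress, the two forming bonds have made 32% of their change in bond order on average. The saddle point also has a synchronicity of 0.90 at the transition state. The blind forecast that the transition state would be early holds: this is an early transition state.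

What does the step cost, and what does it return? Unless something else is named, barriers are counted from the separated molecules and given in electronic energy, in the gas phase, at ωB97M-V/def2-TZVP//B3LYP-D3(BJ)/def2-SVP. Over the whole step the calculation has a -38.4 kcal/mol reaction energy between the separate, relaxed molecules of the two sides, in electronic energy at ωB97M-V/def2-TZVP//B3LYP-D3(BJ)/def2-SVP in the gas phase.

The climb can be split into the price of bending each partner and what the bent partners win back from each other. The 18.8 kcal/mol of electronic energy to distort partner A, the 9.2 kcal/mol of electronic energy to distort partner B and the electronic interaction energy of -13.9 kcal/mol between them add up to the barrier of 14.1 kcal/mol in electronic energy above the separated molecules at B3LYP-D3(BJ)/def2-SVP in the gas phase.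

The final figure for the climb is a barrier of 17.2 kcal/mol above the separated molecules, in electronic energy at ωB97M-V/def2-TZVP//B3LYP-D3(BJ)/def2-SVP in the gas phase. The blind forecast of 22.0 kcal/mol for the barrier in electronic energy above the separated molecules at ωB97M-V/def2-TZVP//B3LYP-D3(BJ)/def2-SVP in the gas phase lies 4.8 kcal/mol over the calculated value.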